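In `CS[C:5](=[S:1])[O:8][c:9]1ccc(C2OCCO2)cc1>>CS[C:5]([S:1][c:9]1ccc(C2OCCO2)cc1)=[O:8]`, the bond to be made is C9-S1 and the bond to be broken is C9-O8. The step drawn here, read from left to right, is a 1,3 shift of an aryl group from oxygen to sulfur in O-aryl thiono compounds. The reactant, `CS[C:5](=[S:1])[O:8][c:9]1ccc(C2OCCO2)cc1`, is built round C5, a carbon with three partners: S1 through a double bond, O8 through a single bond, and the sulfur atom of a methylsulfanyl group through a single bond. S1 is a terminal atom here, bonded to C5 alone. O8 is a bridging atom, joining C5 to C9, a carbon of a benzene ring. Each ring neighbour of C9 bears a hydrogen atom, and the ring carbon para to C9 bears a cyclic acetal. Of the six carbons of the benzene ring, four carry hydrogen. The acetal is a five-membered dioxolane ring of two oxygen atoms and three carbon atoms. It is attached through the carbon between its two oxygen atoms, and that carbon also carries a hydrogen atom; the other two carbons of this ring are methylene groups. The product, `CS[C:5](=[O:8])[S:1][c:9]1ccc(C2OCCO2)cc1`, again has C5 with three partners: O8 through a double bond, S1 through a single bond, and the sulfur atom of the methylsulfanyl group through a single bond. O8 is a terminal atom on this side, bonded to C5 alone, and S1 is the bridging atom, joining C5 to C9. Read from left to right, C5-S1 drops to a single bond and O8-C5 rises to a double bond. Electronic energies in the gas phase are used throughout; one set of geometries, optimised at B3LYP-D3(BJ)/def2-SVP, serves both levels; a reaction energy is the difference between the reactant and the product, each at its lowest located minimum. This step's reaction energy reads -13.1 kcal/mol at B3LYP-D3(BJ)/def2-SVP and -14.6 kcal/mol at ωB97M-V/def2-TZVP: a shift of -1.5 kcal/mol. Within the class, over 253 counted steps, the same change of level shifts the reaction energy by -1.4 kcal/mol in the median, by -1.9 kcal/mol to -1.0 kcal/mol in eight of ten; among those counted, this step lies inside that span. With a further step of this class in hand, the estimate of the reaction energy at ωB97M-V/def2-TZVP is the value at B3LYP-D3(BJ)/def2-SVP less 1.4 kcal/mol; 0.5 kcal/mol is the margin (how far that span reaches from its median); it is the shift's spread that the margin measures: how near either level comes to the true value is another matter. Worked on this step, -13.1 kcal/mol less 1.4 kcal/mol makes -14.5 kcal/mol; at ωB97M-V/def2-TZVP the calculation gives -14.6 kcal/mol, a gap of 0.1 kcal/mol, inside the margin; the rule aside, 1.5 kcal/mol separates the value at B3LYP-D3(BJ)/def2-SVP from the value at ωB97M-V/def2-TZVP.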